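`[c:9]1(-[c:4]2[c:3](nc3c(C)cccc3[n:7]2)[CH2:2]n2c3ncnc(N)c3c(C#N)n2)[cH:5]ccc[c:6]1[Cl:1]`

Start at the cyano group on the pyrazole ring, which is fused to a pyrimidine ring carrying an amino group. A pyrazole nitrogen links through a methylene to C3 of a quinoxaline core, and that core has a methyl group on its benzene ring. C4 sits beside C3, and from C4 the bond C9-C4 leads out to a chlorophenyl ring. That bond is the moving part, the one to keep in mind for the rest of these notes.

The neural network potential OrbMol v2 gave the energies and geometries. The path runs from the start to the end by way of a saddle point. The step is the passage of two linked aromatic rings through one plane. Of the four atoms beside the axis, C6 bears a chlorine, C5 bears a hydrogen, C3 bears a methylene carbon and N7 is bare. In the flat form C6 lines up with N7, and C5 with C3. A second flat form, C6 beside C3, was left out.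

The forecaster looked first at the unequal neighbours of the axis, a bare ring nitrogen with only its lone pair on one side and a carbon loaded with a bulky methylene on the other. It took this flat form as the easier of the flat passages, with the large chlorine kept off the substituted side. Even so, it counted a cost on each side, chlorine pushing against the nitrogen lone pair and the ortho hydrogen pressing on the methylene hydrogens. It allowed for relief, with the methylene swinging its group out of the plane and the rings and the linking bond bending and stretching, and it gave the conjugation gained only a little credit. That added up to a moderate barrier, well below the opposite passage with chlorine against the methylene. For the start it pictured a ring well twisted, with the chlorine and the substituted carbon outweighing weak conjugation, yet short of perpendicular as some conjugation survived and the nitrogen side stood open.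

Now the calculation, geometry first and energies after. At the transition state the angle between the two ring planes comes to 6°; it is about 70° at the start and about 70° at the end. The guess for the twist at the start, 65°, lay about 5° too narrow. Next come the contacts at the pinch of the path. Where C6 passes N7, the nearest approach is Cl1···N7 at 2.80 Å. Where C5 passes C3, H5···H2 closes to 1.84 Å at the transition state. The potential was trained to match ωB97M-V/def2-TZVPD. Then the finer geometry goes into the notes. The torsion C6-C9-C4-C3 measures -174° at the saddle point. C9-C4 is 1.49 Å at the start, 1.50 Å in the transition structure and 1.49 Å at the end. The angle C5-C9-C4 moves from 120° through 121° at the saddle to 120°.

On to the energies. Gas-phase electronic energy is meant, measured from the starting minimum. The step climbs a barrier of 18.6 kcal/mol. The barrier belongs to a single starting conformer. The second minimum sits 1.7 kcal/mol above the first. The profile also gives 16.9 kcal/mol for the reverse step. Last comes the verdict for the notes: on the barrier the forecaster gave 9.5 kcal/mol, which is 9.1 kcal/mol too low.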